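For the step `C/[N:5]=[N+:1](\C)[N-:6]C(=O)C(F)(F)F.C[C:3]#[C:2]C(F)(F)F>>C[N:5]1[N:1](C)[N:6](C(=O)C(F)(F)F)[C:2](C(F)(F)F)=[C:3]1C`, how high is the barrier, and how far does that number differ from one level of theory to the next on the structures of one optimisation?

Two bonds have to be made, N5-C3 and N6-C2, and none breaks as drawn. N5-N1 drops to a single bond, and C3-C2 drops to a double bond. As drawn, from left to right, this step is a 1,3-dipolar cycloaddition of an azimine to an alkyne. In the drawing, N1 carries the formal positive charge and a methyl group, N6 carries the formal negative charge and the trifluoroacetyl group, and N5 carries a methyl group. On the other partner, C2 bears the trifluoromethyl group and C3 bears a methyl group. N5 joins C3 and N6 joins C2, so a ring closes through N1. At the saddle point the reacting atoms form a ring of five atoms.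

The saddle point and the minima on both sides were optimised at B3LYP-D3(BJ)/def2-SVP in the gas phase, and every other level is a single point on those geometries. Two things are open. How high is the barrier at the level of the optimisation? What number does each other level give for it?

Unless something else is named, an energy here is an electronic energy at B3LYP-D3(BJ)/def2-SVP in the gas phase, and a barrier is counted from the separated molecules. The optimisation's own level arrives at a barrier of 7.0 kcal/mol in electronic energy above the separated molecules at B3LYP-D3(BJ)/def2-SVP in the gas phase. For the whole step it has a reaction energy of -64.6 kcal/mol in electronic energy between the separate, relaxed molecules of the two sides at B3LYP-D3(BJ)/def2-SVP in the gas phase.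

Two levels that share a basis set come next. What does B3LYP/6-31G(d) give? On those geometries the calculation comes to a barrier of 16.8 kcal/mol in electronic energy above the separated molecules at B3LYP/6-31G(d)//B3LYP-D3(BJ)/def2-SVP in the gas phase. For the whole step it has a reaction energy of -53.3 kcal/mol in electronic energy between the separate, relaxed molecules of the two sides at B3LYP/6-31G(d)//B3LYP-D3(BJ)/def2-SVP in the gas phase. Set against B3LYP-D3(BJ)/def2-SVP, B3LYP/6-31G(d)//B3LYP-D3(BJ)/def2-SVP raises the barrier, counted from the separated molecules, by 9.8 kcal/mol, both in electronic energy in the gas phase.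

And B3LYP-D3(BJ)/6-31G(d), on the same basis set? On the same geometries the step has a barrier of 6.5 kcal/mol in electronic energy above the separated molecules at B3LYP-D3(BJ)/6-31G(d)//B3LYP-D3(BJ)/def2-SVP in the gas phase. The whole step stands at a reaction energy of -63.3 kcal/mol in electronic energy between the separate, relaxed molecules of the two sides at B3LYP-D3(BJ)/6-31G(d)//B3LYP-D3(BJ)/def2-SVP in the gas phase. Set against B3LYP-D3(BJ)/def2-SVP, B3LYP-D3(BJ)/6-31G(d)//B3LYP-D3(BJ)/def2-SVP moves the barrier, counted from the separated molecules, by 0.5 kcal/mol, which counts as about the same, both in electronic energy in the gas phase.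

Three levels remain, taken one by one. What of M06-2X/6-311+G(d,p)? The calculation reaches a barrier of 11.6 kcal/mol in electronic energy above the separated molecules at M06-2X/6-311+G(d,p)//B3LYP-D3(BJ)/def2-SVP in the gas phase. Beside it stands a reaction energy of -61.8 kcal/mol in electronic energy between the separate, relaxed molecules of the two sides at M06-2X/6-311+G(d,p)//B3LYP-D3(BJ)/def2-SVP in the gas phase. Set against B3LYP-D3(BJ)/def2-SVP, M06-2X/6-311+G(d,p)//B3LYP-D3(BJ)/def2-SVP raises the barrier, counted from the separated molecules, by 4.6 kcal/mol, both in electronic energy in the gas phase.

What of PBE0-D3(BJ)/def2-TZVP? On the same geometries it yields a barrier of 12.5 kcal/mol in electronic energy above the separated molecules at PBE0-D3(BJ)/def2-TZVP//B3LYP-D3(BJ)/def2-SVP in the gas phase. For the two sides of the step there is a reaction energy of -61.2 kcal/mol in electronic energy between the separate, relaxed molecules of the two sides at PBE0-D3(BJ)/def2-TZVP//B3LYP-D3(BJ)/def2-SVP in the gas phase. Set against B3LYP-D3(BJ)/def2-SVP, PBE0-D3(BJ)/def2-TZVP//B3LYP-D3(BJ)/def2-SVP raises the barrier, counted from the separated molecules, by 5.5 kcal/mol, both in electronic energy in the gas phase.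

And what of ωB97X-D/def2-TZVP? On those geometries the step has a barrier of 16.3 kcal/mol in electronic energy above the separated molecules at ωB97X-D/def2-TZVP//B3LYP-D3(BJ)/def2-SVP in the gas phase. The two sides of the step are separated by a reaction energy of -59.2 kcal/mol in electronic energy between the separate, relaxed molecules of the two sides at ωB97X-D/def2-TZVP//B3LYP-D3(BJ)/def2-SVP in the gas phase. Set against B3LYP-D3(BJ)/def2-SVP, ωB97X-D/def2-TZVP//B3LYP-D3(BJ)/def2-SVP raises the barrier, counted from the separated molecules, by 9.3 kcal/mol, both in electronic energy in the gas phase.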